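`C/[CH:2]=[CH:6]/[CH:3]=[CH:8]/Cl.FC[CH:5]=[O:4]`

At one end of the chain, C2 carries a methyl group; at the other end, C8 carries a chlorine atom. The aldehyde carbon C5 carries a fluoromethyl group and is double-bonded to O4. The step as drawn is `C/[CH:2]=[CH:6]/[CH:3]=[CH:8]/Cl.FC[CH:5]=[O:4]>>C[C@H:2]1[CH:6]=[CH:3][C@@H:8](Cl)[C@H:5](CF)[O:4]1`. C8-C5 and C2-O4 are the two new bonds, and they close a ring of six atoms: C2, C6, C3, C8, C5 and O4. C5-O4 drops to a single bond. C8-C3 and C6-C2 drop to single bonds, while C3-C6 rises to a double bond. The step drawn here, read from left to right, is a hetero-Diels-Alder reaction of a diene with a heterodienophile. The transition state is exo.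

As a chemist planning this reaction, I want to know how high the step is. Which energy is being quoted, though, and where does the count start?

One convention comes before any value: energies are given in electronic energy at ωB97M-V/def2-TZVP//B3LYP-D3(BJ)/def2-SVP in the gas phase and a barrier is counted from the separated molecules, unless something else is named. On that basis, the calculation places the saddle point at a 21.0 kcal/mol barrier in electronic energy above the separated molecules at ωB97M-V/def2-TZVP//B3LYP-D3(BJ)/def2-SVP in the gas phase.

Now take the kinds of energy one at a time. The zero-point correction brings a 23.6 kcal/mol barrier in electronic energy with zero-point energy above the separated molecules at ωB97M-V/def2-TZVP//B3LYP-D3(BJ)/def2-SVP in the gas phase. Enthalpy comes next, with a 22.4 kcal/mol barrier in enthalpy above the separated molecules at ωB97M-V/def2-TZVP//B3LYP-D3(BJ)/def2-SVP in the gas phase. The move to free energy gives a 37.6 kcal/mol barrier in free energy (harmonic, 1 atm) above the separated molecules at ωB97M-V/def2-TZVP//B3LYP-D3(BJ)/def2-SVP in the gas phase. A separate treatment of the low modes gives a 37.6 kcal/mol barrier in free energy (low modes after Grimme, 1 atm) above the separated molecules at ωB97M-V/def2-TZVP//B3LYP-D3(BJ)/def2-SVP in the gas phase.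

That leaves the standard state. A standard state is the reference pressure or concentration at which each species is taken to be present when its free energy is quoted. With the reference changed from a pressure to a concentration, the computed value is a 35.7 kcal/mol barrier in free energy (low modes after Grimme, 1 M) above the separated molecules at ωB97M-V/def2-TZVP//B3LYP-D3(BJ)/def2-SVP in the gas phase.

So far, every count has started from the two molecules apart. What happens if it starts from the complex that they form? The same saddle point then stands at a 22.3 kcal/mol barrier in electronic energy above the complex of the two partners at ωB97M-V/def2-TZVP//B3LYP-D3(BJ)/def2-SVP in the gas phase. In free energy, that starting point gives a 26.3 kcal/mol barrier in free energy (low modes after Grimme, 1 atm) above the complex of the two partners at ωB97M-V/def2-TZVP//B3LYP-D3(BJ)/def2-SVP in the gas phase.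

Where does the step lead? The geometry calculation has a -20.7 kcal/mol reaction energy in electronic energy between the minima at the two ends of the path at B3LYP-D3(BJ)/def2-SVP in the gas phase. The path has a -24.9 kcal/mol reaction energy in electronic energy between the minima at the two ends of the path at ωB97M-V/def2-TZVP//B3LYP-D3(BJ)/def2-SVP in the gas phase.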